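`C[c:9]1[nH][nH:1][c:7](=[O:2])[c:5]1N`

The bonds change within a ring of four reacting atoms at the saddle point: N1, C7, C5 and C9. In the reactant `C[c:9]1[nH][nH:1][c:7](=[O:2])[c:5]1N` these atoms belong to a five-membered ring that also holds a second nitrogen. N1 is bonded to that nitrogen and to the carbonyl carbon C7, C7 carries O2 and is bonded to C5, C5 bears the amino group, and C9 bears the methyl group. In the product `C[C:9]1([C:5](N)=[C:7]=[O:2])N[NH:1]1` N1 is attached to C9, and C9 sits in a three-membered ring made up of itself and the two nitrogen atoms. The new bond N1-C9 forms, while N1-C7 breaks. C5-C9 drops to a single bond, and C7-C5 rises to a double bond. C7 is then held only by C5 and O2, so a chain of C5, C7 and O2 with two cumulated double bonds hangs from C9. The whole change reads `C[c:9]1[nH][nH:1][c:7](=[O:2])[c:5]1N>>C[C:9]1([C:5](N)=[C:7]=[O:2])N[NH:1]1`.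

The saddle point and the minima on both sides of it were optimised at B3LYP-D3(BJ)/def2-SVP in the gas phase. The two other levels enter as single points on those geometries. Two things are open. How high is the climb from the reactant minimum to the top of the path? And how does the number move when the level changes while the geometries stay as they are?

A convention comes ahead of the energies: what follows is electronic energy at B3LYP-D3(BJ)/def2-SVP in the gas phase wherever nothing else is named, with each barrier counted from the minimum at the reactant end of the path.

The shifts are taken in the order of the levels. Going from B3LYP-D3(BJ)/def2-SVP to M06-2X/def2-TZVP//B3LYP-D3(BJ)/def2-SVP, in electronic energy in the gas phase, moves the barrier, counted from the minimum at the reactant end of the path, by 0.4 kcal/mol, which counts as about the same. For the remaining level, going from B3LYP-D3(BJ)/def2-SVP to ωB97M-V/def2-TZVP//B3LYP-D3(BJ)/def2-SVP, in electronic energy in the gas phase, lowers the barrier, counted from the minimum at the reactant end of the path, by 2.3 kcal/mol.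

The barriers themselves come next, in the same order. According to the calculation, on the geometries optimised at B3LYP-D3(BJ)/def2-SVP, the saddle point's and those of the minima on both sides, the barrier in electronic energy above the minimum at the reactant end of the path in the gas phase comes to 97.1 kcal/mol at B3LYP-D3(BJ)/def2-SVP, 96.7 kcal/mol at M06-2X/def2-TZVP and 94.8 kcal/mol at ωB97M-V/def2-TZVP.

What remains is the energy of the product minimum against the reactant minimum, again level by level. The optimised end points yield a reaction energy in electronic energy between the minima at the two ends of the path at B3LYP-D3(BJ)/def2-SVP in the gas phase that comes to 61.1 kcal/mol. The single points of the second level give a reaction energy in electronic energy between the minima at the two ends of the path at M06-2X/def2-TZVP//B3LYP-D3(BJ)/def2-SVP in the gas phase that comes to 53.5 kcal/mol. For the third level the calculation finds a reaction energy in electronic energy between the minima at the two ends of the path at ωB97M-V/def2-TZVP//B3LYP-D3(BJ)/def2-SVP in the gas phase that comes to 54.7 kcal/mol.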